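`C[CH:4]=[N+:9]=[N-:7].CCOC(=O)C[C:5]#[CH:6]>>CCOC(=O)C[C:5]1=[CH:6][N:7]=[N:9][C@@H:4]1C`

`CC(=O)[CH:4]=[N+:9]=[N-:7].CCOC(=O)C[C:5]#[CH:6]>>CCOC(=O)C[C:5]1=[CH:6][N:7]=[N:9][C@H:4]1C(C)=O`

Read from left to right, both reactions drawn here are of one class: each is a 1,3-dipolar cycloaddition of a diazo compound to an alkyne.

The single change between the two structures stands on C4, the diazo carbon: the methyl member carries a methyl group there, and the acetyl member carries an acetyl group, attached through its carbonyl carbon. Besides that group, C4 bears one hydrogen and is double-bonded to N9, the central nitrogen, which holds a formal positive charge; N7, the end nitrogen, holds a formal negative charge. The diazo compound is diazoethane in the methyl member and diazoacetone in the acetyl member. Both members share one terminal alkyne: C6 bears a hydrogen, and C5 bears a methylene group that links it to an ethyl ester group. In both reactions two bonds form, C4-C5 and N7-C6, and no bond breaks as drawn. C4-N9 drops to a single bond, and C5-C6 passes from a triple to a double bond. The changed group sits directly on C4, an atom that gains a bond. Each product is a neutral five-membered ring of C4, C5, C6, N7 and N9, with a double bond between the two nitrogen atoms; its C4 is a saturated carbon bearing hydrogen and the methyl or acetyl group.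

The numbers compared are electronic energies in the gas phase; either member's barrier starts from the separated molecules; at 1.0 kcal/mol or less a gap counts as too close to call; each structure is the one optimised at B3LYP-D3(BJ)/def2-SVP, whatever the level of its energy. At B3LYP/def2-SVP, the methyl member has a barrier of 18.0 kcal/mol and the acetyl member one of 19.2 kcal/mol; the gap is 1.2 kcal/mol, and the lower barrier is the methyl member's. For the methyl member the barrier at B3LYP-D3(BJ)/def2-SVP is 10.9 kcal/mol, for the acetyl member it is 10.9 kcal/mol; no gap shows to the tenth: too close to call. Set against B3LYP/def2-SVP, B3LYP-D3(BJ)/def2-SVP moves the methyl member's barrier by -7.1 kcal/mol and the acetyl member's by -8.3 kcal/mol; with its sign, as the acetyl member's barrier less the methyl member's, the gap reads +1.2 kcal/mol and then 0.0 kcal/mol: a move of 1.2 kcal/mol. Among 327 counted pairs that 313 reactions of the class form, by size, the median move is 6.9 kcal/mol for a barrier and 0.7 kcal/mol for a gap, and eight gaps of ten move by 1.8 kcal/mol or less; counted over the 238 pairs whose gap is called at B3LYP/def2-SVP: the same order at B3LYP-D3(BJ)/def2-SVP in 184, the other order in 11, too close to call in 43; this pair is one of those counted. Should a further pair of this class come up, the gap at B3LYP-D3(BJ)/def2-SVP is usually found within 1.8 kcal/mol of the gap at B3LYP/def2-SVP; the barriers themselves move at least twice as far: 6.9 kcal/mol in the median against 0.7 kcal/mol; what is counted is how the change of level carries through a pair, not the error of either level. With 1.2 kcal/mol, the move of this pair's gap lies within the 1.8 kcal/mol that eight of ten keep; the pair's order, called at B3LYP/def2-SVP, comes too close to call at B3LYP-D3(BJ)/def2-SVP.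

How often such an estimate holds was counted on some computed cases of the class; for further cases it may hold less often.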